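Start at the reactant end of the path, before any bond has started to change, with the two molecules as a chemist draws them on the page: `CC(=O)[N-:7][N+:8](C)=[CH2:5].CC(=O)N[CH:1]=[CH2:9]>>CC(=O)N[C@H:1]1[CH2:5][N:8](C)[N:7](C(C)=O)[CH2:9]1`. As drawn, from left to right, this step is a 1,3-dipolar cycloaddition of an azomethine imine to an alkene.

Take the azomethine imine. Its three reacting atoms run in a chain: C5, N8, N7. C5 is a bare methylene end, carrying two hydrogens and double-bonded to N8. N8 holds the formal positive charge and carries a methyl group. N7 holds the formal negative charge and carries an acetyl group, with the carbonyl carbon bonded directly to that nitrogen.

Now the alkene. C9 is its unsubstituted end, a methylene with two hydrogens. C1 is the other end, with one hydrogen and the nitrogen of an acetylamino group bonded to it. Each partner therefore brings one methylene carbon to the job: C5 on one side, C9 on the other.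

The drawn product tells us which ends meet. C5-C1 forms, joining the methylene end of the azomethine imine to the substituted carbon of the alkene. N7-C9 forms, joining the acetylated nitrogen to the methylene end of the alkene. Those are the two new bonds. C5-N8 drops to a single bond, and C1-C9 drops to a single bond. The formal charges drawn on N7 and N8 are gone from the product.

The product, `CC(=O)N[C@H:1]1[CH2:5][N:8](C)[N:7](C(C)=O)[CH2:9]1`, is a saturated five-membered ring with two nitrogens side by side. Walking round it from C1, one meets C5, N8, N7, C9 and then C1 again. N8 keeps its methyl group and N7 keeps its acetyl group. C1 keeps its acetylamino group, stands between the two ring methylenes, and is drawn as a stereocentre of one defined hand.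

The path followed here passes through the endo transition state. Where on that path does the saddle point lie, and where does that place this step among its like?

Energies are electronic, at B3LYP-D3(BJ)/def2-SVP in the gas phase, counted from the complex of the two partners; how far a bond has come means the share made of its change in Wiberg bond order between the path's two ends. 21.0 kcal/mol up to the saddle point, -25.2 kcal/mol from end to end of the path. The saddle point has C5-C1 at 2.18 Å (bond order 0.37) and N7-C9 at 2.20 Å (bond order 0.33). At the saddle point the two forming bonds have come 36% of their way on the mean; its class, 120 steps computed alike, has a median of 31%, with eight of ten from 27% to 34%: this step lies over the upper end of that span. These steps split at their median reaction energy, -37.5 kcal/mol: the more downhill half has its saddle points at a median of 31%, the other half at 32%: within a point of each other: in this class the two halves do not part; this step is of the less downhill half. The 87 classes computed alike, cut in three by their median reaction energies: in the most downhill third (-107.9 kcal/mol to -31.5 kcal/mol) the classes' saddle points lie at a median of 27%, in the middle third at 39%, in the third at the uphill end (-9.5 kcal/mol to +39.7 kcal/mol) at 51%; this step's class, at -37.5 kcal/mol, is of the first third; for related steps textbooks know this direction, the more downhill the earlier the saddle point, as the Hammond postulate. A next step of this step's class has 4 points to allow for around the class's median: eight of ten or more of its steps keep within that.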